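Start with what you can read off the drawing, the groups on and next to the reacting atoms: `CNC(=O)[C@@H]1C[C@H:3]2[CH:7]=[N:6][C@:5]1(C)[N:2]=[N:8]2>>CNC(=O)[C@@H]1C[CH:3]=[CH:7][N:6]=[C:5]1C.[N:8]#[N:2]`. As drawn, from left to right, this step is a retro-Diels-Alder loss of dinitrogen from the bicyclic adduct of an azine and an alkene.

What do you find at C5? It is a bridgehead carbon with no hydrogen. It bears a methyl group and is bonded to N2, to N6 and to a ring carbon that holds one hydrogen and the methylamide group. The amide therefore sits next to C5, on an atom that is not itself among the reacting atoms. And at the other bridgehead? C3 bears one hydrogen and is bonded to N8, to C7 and to a methylene carbon, and that methylene is joined to the amide-bearing ring carbon. C7 bears one hydrogen and has a double bond to N6, and N6 bears no hydrogen.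

How is the skeleton built? Three bridges of two atoms each join C3 and C5: N8 and N2 with their double bond, C7 and N6 with theirs, and the methylene with the amide-bearing carbon. Any two of these bridges make a six-membered ring with the two bridgeheads.

Which bonds break? Two of them: C5-N2 and N8-C3. That releases N2 and N8 as dinitrogen, and N2-N8 rises to a triple bond. What changes in the bridge of C7 and N6? C7-N6 drops to a single bond, C5-N6 rises to a double bond, and C3-C7 rises to a double bond. No bond forms between atoms that were apart.

What is new in the product? One six-membered ring remains, made of C3, C7, N6, C5, the amide-bearing carbon and the methylene. C3 now bears its hydrogen and C5 its methyl group within that ring. The drawn stereocentres at C3 and C5 are gone, and the one at the amide-bearing carbon remains.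

B3LYP-D3(BJ)/def2-SVP for energies, geometries and harmonic frequencies alike, an ideal gas at 298.15 K and 1 atm; in this class one molecule passes through the saddle point, and barriers count from the reactant at its lowest located minimum. From electronic to Gibbs free energy a barrier adds three changes: zero-point energy, thermal enthalpy, and entropy times minus the temperature. A correction of -2.5 kcal/mol leads from 8.4 kcal/mol in electronic energy to 5.9 kcal/mol in free energy. By itself the entropy term is -0.9 kcal/mol: on one molecule's way to the saddle point, translation and nearly all rotation stay as they were. Over 214 counted reactions of the class: a median of -2.2 kcal/mol, -2.4 kcal/mol to -1.9 kcal/mol for four in five; here it lies under that range. Among these reactions a correction of -2.2 kcal/mol brought the electronic barrier to the one in free energy, within a margin of 0.3 kcal/mol, in at least four cases in five. 8.4 kcal/mol less 2.2 kcal/mol leaves 6.2 kcal/mol; computed: 5.9 kcal/mol; the gap, 0.3 kcal/mol, lies inside the margin; the margin is the longer of that range's two sides from the median, so a reaction beyond the end nearer the median can still lie inside it.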